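A: Take the groups on the reacting atoms in `CC[C:8](C(=[OH+])[C:6]1=[CH:5][O:4]CCC1)=[CH2:3]>>CC[C+:8]1C(O)=[C:6]2CCC[O:4][C@@H:5]2[CH2:3]1`. C3 is a methylene end, double-bonded to C8, and C8 carries an ethyl group. C8 is also joined to a carbon whose oxygen bears a hydrogen and the positive charge. That carbon is joined to C6 on its other side.

B: And at the other end?

A: C6 is double-bonded to C5, and C5 carries one hydrogen and the ring oxygen O4. C5, C6 and O4 belong to a six-membered ring that also holds three methylene groups.

B: What has to change?

A: C3-C5 forms. C3-C8 drops to a single bond, and C6-C5 drops to a single bond. On the right of the arrow stands a five-membered carbon ring of C3, C5, C6, C8 and the carbon that bears the oxygen, now a hydroxyl group. That carbon is double-bonded to C6, and the positive charge is drawn on C8.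

A: The step drawn here, read from left to right, is a Nazarov cyclisation.

B: Where was the geometry found?

A: The saddle point and the minima on both sides were optimised at B3LYP-D3(BJ)/def2-SVP in gas phase. Every other level here is a single point on those geometries.

B: Then two questions are open. What does going to another level do to this barrier, and how high does the barrier stand at each level?

A: Unless something else is named, an energy here is an electronic energy at B3LYP-D3(BJ)/def2-SVP in the gas phase and a barrier is counted from the reactant at its lowest located minimum. Take PBE0-D3(BJ)/def2-TZVP next. In the calculation, in electronic energy in the gas phase, the change from B3LYP-D3(BJ)/def2-SVP to PBE0-D3(BJ)/def2-TZVP//B3LYP-D3(BJ)/def2-SVP lowers the barrier, counted from the reactant at its lowest located minimum, by 3.4 kcal/mol.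

B: And with ωB97M-V/def2-TZVP?

A: For this saddle point, in electronic energy in the gas phase, the change from B3LYP-D3(BJ)/def2-SVP to ωB97M-V/def2-TZVP//B3LYP-D3(BJ)/def2-SVP moves the barrier, counted from the reactant at its lowest located minimum, by 1.0 kcal/mol: the two values count as about the same.

B: Now the barriers themselves, level by level.

A: On the geometries optimised at B3LYP-D3(BJ)/def2-SVP, the saddle point's and those of the minima on both sides, the barrier in electronic energy above the reactant at its lowest located minimum in the gas phase comes to 19.7 kcal/mol at B3LYP-D3(BJ)/def2-SVP, 16.3 kcal/mol at PBE0-D3(BJ)/def2-TZVP and 18.7 kcal/mol at ωB97M-V/def2-TZVP.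

B: And the reaction energies, in the same order of levels?

A: The step has a reaction energy that comes to 6.3 kcal/mol between the reactant and the product, each at its lowest located minimum, in electronic energy at B3LYP-D3(BJ)/def2-SVP in the gas phase. Next comes a reaction energy that comes to 1.1 kcal/mol between the reactant and the product, each at its lowest located minimum, in electronic energy at PBE0-D3(BJ)/def2-TZVP//B3LYP-D3(BJ)/def2-SVP in the gas phase. Then comes a reaction energy that comes to 3.2 kcal/mol between the reactant and the product, each at its lowest located minimum, in electronic energy at ωB97M-V/def2-TZVP//B3LYP-D3(BJ)/def2-SVP in the gas phase.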